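`C[N:2](C)C.C1C[CH:7]([Cl:5])C1`

Right, the structures. Three methyl groups sit on N2, and it carries nothing else. C7 carries Cl5 and one hydrogen. Its ring neighbours are methylene carbons. The ring has four carbons. Here is the step as drawn, with labels: `C[N:2](C)C.C1C[CH:7]([Cl:5])C1>>C[N+:2](C)(C)[CH:7]1CCC1.[Cl-:5]`. I read across. N2-C7 forms. C7-Cl5 breaks. N2 carries a formal plus charge on the right, and Cl5 stands alone there as chloride. That is all the drawing gives me, and I commit to it.

The step drawn here, read from left to right, is a Menshutkin reaction (an amine with an alkyl halide).

Now I set down what a forecaster expected from these structures. The forecaster reasoned that the nitrogen lone pair would attack C7 from the side opposite Cl5. The forecaster pictured a single motion with no intermediate, which would give a path in one stage. The forecaster thought the methyl groups would hinder the approach to C7. It reasoned that C7 would have to flatten and that the small ring would resist this. It judged chloride a moderate leaving group. It concluded that these costs would push the barrier up. The forecaster assumed the separated ions would lie above the neutral complex in energy. It concluded that the transition state would be late. The forecaster expected C7-Cl5 to change ahead of N2-C7.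

Those are the expectations. Now I follow the path in the calculation. Unless something else is named, an energy here is an electronic energy at B3LYP-D3(BJ)/ma-def2-SVP (with p functions on hydrogen) in a conductor-like polarizable continuum model of acetonitrile, and a barrier is counted from the complex of the two partners; the geometries were optimised in that medium too. By bond order is meant the Wiberg bond order in the IAO basis.

I begin with N2-C7 and C7-Cl5. 4% into the stretch of the path in which the bonds change, the electronic energy at B3LYP-D3(BJ)/ma-def2-SVP (with p functions on hydrogen) in a conductor-like polarizable continuum model of acetonitrile stands at 7.1 kcal/mol above the complex of the two partners; N2-C7 is 2.79 Å long (bond order 0.03), C7-Cl5 is 2.01 Å long (0.81).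

Where does the transition state lie? The transition state lies at 38% of the stretch of the path in which the bonds change. On its position, the blind forecast that the transition state would be late does not hold: the two forming and breaking bonds have made 39% of their change in bond order at the transition state, on average: by that measure (under 40% early, over 60% late) it is early; where it lies on the way, in per cent of the stretch, is another measure.

How high is it? The climb comes out as a barrier of 22.1 kcal/mol in electronic energy above the complex of the two partners at ωB97M-V/def2-TZVP//B3LYP-D3(BJ)/ma-def2-SVP (with p functions on hydrogen) in a conductor-like polarizable continuum model of acetonitrile. Beside that stands a barrier of 15.0 kcal/mol in electronic energy above the complex of the two partners at B3LYP-D3(BJ)/ma-def2-SVP (with p functions on hydrogen) in a conductor-like polarizable continuum model of acetonitrile. The blind forecast of 28.0 kcal/mol for the barrier in electronic energy above the complex of the two partners at B3LYP-D3(BJ)/ma-def2-SVP (with p functions on hydrogen) in a conductor-like polarizable continuum model of acetonitrile lies 13.0 kcal/mol over the calculated value.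

Do the two bonds change together or one after the other? C7-Cl5 is further along than N2-C7 at the transition state. I take each bond in turn. C7-Cl5 is half changed at 35% of the stretch of the path in which the bonds change. N2-C7 is half changed at 59% of that stretch. Regarding the sequence, the blind forecast that C7-Cl5 would change before N2-C7 along the path holds: along the path N2-C7 lags behind C7-Cl5.

And the shape of the path as a whole? The forecast that the path would run in one stage holds: the path has a single stage.

I turn to N2-C7 and C7-Cl5 once more. 96% into the stretch of the path in which the bonds change, the electronic energy at B3LYP-D3(BJ)/ma-def2-SVP (with p functions on hydrogen) in a conductor-like polarizable continuum model of acetonitrile stands at 11.2 kcal/mol below the complex of the two partners; N2-C7 is 1.76 Å long (bond order 0.79), C7-Cl5 is 2.99 Å long (0.03).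

At 96% of that stretch the path is not yet at its end: the energy there lies 16.6 kcal/mol above the minimum at the product end of the path. The step as drawn carries a reaction energy of -27.8 kcal/mol in electronic energy between the minima at the two ends of the path at B3LYP-D3(BJ)/ma-def2-SVP (with p functions on hydrogen) in a conductor-like polarizable continuum model of acetonitrile. At this level, the forecast that the ions would lie above the neutral complex does not hold for the minimum at the product end of the path.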